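Exam question: for the step `C[CH2:3][S:6][S@:9](c1ccccc1F)=[O:7]>>C[CH:3]=[S:6].Fc1ccccc1[S:9][OH:7]`, what do the barrier and the reaction energy come to at each level of theory on one set of geometries?

At the saddle point the reacting atoms form a ring of five atoms: H3, C3, S6, S9 and O7. In the reactant `C[CH2:3][S:6][S@@:9](=[O:7])c1ccccc1F`, C3 carries a methyl group and, among its hydrogens, H3. C3 is joined to S6, and S6 to S9. S9 bears O7 and a benzene ring with a fluorine on the carbon next to the one that holds S9. Reading the two sides of the drawing against each other, H3 passes from C3 to O7: the H3-O7 bond forms and the H3-C3 bond breaks. The S6-S9 bond breaks in the same step. C3-S6 rises to a double bond, and S9-O7 drops to a single bond. One product is `C[CH:3]=[S:6]`, with C3 doubly bound to S6. The other is `[OH:7][S:9]c1ccccc1F`, where S9 keeps the fluorinated benzene ring and O7 bears the former H3. As drawn, from left to right, this step is a syn elimination of a thiosulfinate over five centres, giving a thiocarbonyl compound and a sulfenic acid.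

The saddle point and the minima on both sides were optimised at B3LYP-D3(BJ)/def2-SVP, and every other level here is a single point on those geometries. What does going to each of the other levels do to the barrier? How high is the barrier then at each level? And what is the reaction energy at each?

The level is B3LYP-D3(BJ)/def2-SVP in the gas phase, the energies are given in electronic energy and a barrier is counted from the reactant at its lowest located minimum, unless something else is named. Take the single points in turn, beginning with the 6-31G(d) basis set: from B3LYP-D3(BJ)/def2-SVP to M06-2X/6-31G(d)//B3LYP-D3(BJ)/def2-SVP the barrier, counted from the reactant at its lowest located minimum, rises by 5.3 kcal/mol; both barriers are in electronic energy in the gas phase. The def2-TZVP basis set comes next: from B3LYP-D3(BJ)/def2-SVP to M06-2X/def2-TZVP//B3LYP-D3(BJ)/def2-SVP the barrier, counted from the reactant at its lowest located minimum, rises by 9.8 kcal/mol; both barriers are in electronic energy in the gas phase.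

Now the barriers themselves, in the same order: keeping the structures of the saddle point and of the minima on both sides as B3LYP-D3(BJ)/def2-SVP gave them, the barrier in electronic energy above the reactant at its lowest located minimum in the gas phase is 17.0 kcal/mol at B3LYP-D3(BJ)/def2-SVP, 22.3 kcal/mol at M06-2X/6-31G(d) and 26.8 kcal/mol at M06-2X/def2-TZVP.

The two sides of the drawn reaction remain to be compared. The level of the geometries gives a reaction energy that comes to 14.2 kcal/mol between the separate, relaxed molecules of the two sides, in electronic energy at B3LYP-D3(BJ)/def2-SVP in the gas phase. Next comes a reaction energy that comes to 12.0 kcal/mol between the separate, relaxed molecules of the two sides, in electronic energy at M06-2X/6-31G(d)//B3LYP-D3(BJ)/def2-SVP in the gas phase. The remaining single point gives a reaction energy that comes to 17.5 kcal/mol between the separate, relaxed molecules of the two sides, in electronic energy at M06-2X/def2-TZVP//B3LYP-D3(BJ)/def2-SVP in the gas phase.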